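`CC[C:2](=[CH2:3])[CH:6]=[O:1].C1[CH:4]=[CH:8]1>>CC[C:2]1=[CH:6][O:1][C@H:8]2C[C@H:4]2[CH2:3]1`

`Br[C:2](=[CH2:3])[CH:6]=[O:1].C1[CH:4]=[CH:8]1>>Br[C:2]1=[CH:6][O:1][C@H:8]2C[C@H:4]2[CH2:3]1`

Each of the two reactions drawn here, read from left to right, is a hetero-Diels-Alder reaction of a heterodiene with an alkene.

One change only: the ethyl member carries an ethyl group on C2, the bromo member a bromine atom on C2. Everything else in the two drawings is identical. Each heterodiene is an unsaturated aldehyde, the chain running C3, C2, C6, O1, with the methylene carbon C3 at one end and the aldehyde oxygen O1 at the other. The alkene partner in both is cyclopropene, its double bond C4-C8. Two bonds form: C3-C4 and O1-C8. C3-C2, C6-O1 and C4-C8 each drop to a single bond, and C2-C6 rises to a double bond. The changed group sits on an inner carbon of the heterodiene: C2 takes on no new partner, but it stands next to C3, which does. Products: a six-membered ring holding O1, fused at C4-C8 to the three-membered ring of the cyclopropene, with the ethyl group or the bromine atom still on C2.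

All barriers here come from one level, B3LYP-D3(BJ)/def2-SVP, in the gas phase; gaps of 1.0 kcal/mol or less are left uncalled; for either member a barrier is the height above the separated molecules; one set of geometries, from B3LYP-D3(BJ)/def2-SVP, serves both kinds of energy, and the harmonic frequencies come from there too; the free energies are for 298.15 K, each molecule taken as an ideal gas at 1 atm; at the saddle point the two molecules move as one: of two molecules' translation and rotation only one molecule's is left, and the free energy counts that loss where the electronic energy does not.

The ethyl member's barrier stands at 8.3 kcal/mol and the bromo member's at 4.4 kcal/mol in electronic energy; the bromo member's is the lower by 3.9 kcal/mol.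

For the ethyl member the barrier in free energy is 21.9 kcal/mol, for the bromo member it is 18.5 kcal/mol: the two lie 3.4 kcal/mol apart, and the bromo member has the lower barrier.

Going from electronic energy to free energy, the barrier of the ethyl member moves by +13.6 kcal/mol, that of the bromo member by +14.1 kcal/mol; the gap between the two, counted as the bromo member's barrier less the ethyl member's, changes from -3.9 kcal/mol to -3.4 kcal/mol, by 0.5 kcal/mol.

Across 110 counted pairs of 138 reactions in this class, 14.5 kcal/mol is the median size of a barrier's move and 0.2 kcal/mol that of a gap's; eight of ten gaps move by 0.4 kcal/mol or less; the order that is called in electronic energy, in 65 pairs, stands in free energy in 64, is turned round in none and is too close to call in 1; this pair is among those counted.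

For a further pair of this class, take the gap in electronic energy as the estimate of the gap in free energy, usually to within 0.4 kcal/mol; against a gap's 0.2 kcal/mol, a barrier's own median move is 14.5 kcal/mol: twice as much or more; these numbers leave aside how near the harmonic treatment comes to the truth.

Worked on this pair: a move of 0.5 kcal/mol, beyond the allowance of 0.4 kcal/mol; the pair's order holds: the bromo member has the lower barrier in electronic energy and in free energy.

How often such an estimate holds was counted on some computed cases of the class; for further cases it may hold less often.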